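`CO/[CH:1]=[CH:3]\[CH:4]=[CH2:6].N#C/[CH:9]=[CH:5]/Cl`

Notes to self on one series: four dienes, one dienophile. Start with what the drawings show. All four members share the dienophile `N#C/[CH:9]=[CH:5]/Cl`. Its two double-bonded carbons are C9, which carries the cyano group, and C5, which carries the chlorine. The diene is an open chain of four carbons, C1, C3, C4 and C6, with C3-C1 and C6-C4 drawn as double bonds. C6 is a bare methylene end. C1 is the position that varies, and each member puts one group right on that reacting carbon: `C=C/C=C\OC` for the methoxy member, `C=C/C=C\Cl` for the chloro member, `C=C/C=C\C#N` for the cyano member and `C=C/C=C\OC(C)=O` for the acetoxy member.

Written out with labels for the methoxy member, the reaction is `CO/[CH:1]=[CH:3]\[CH:4]=[CH2:6].N#C/[CH:9]=[CH:5]/Cl>>CO[C@H:1]1[CH:3]=[CH:4][CH2:6][C@H:5](Cl)[C@H:9]1C#N`. Two bonds form, C6-C5 and C1-C9, and the reacting atoms form a ring of six atoms. C4-C3 rises to a double bond, while C6-C4, C3-C1 and C5-C9 each drop to a single bond. In the product C1, with the varied group, is bonded to C9, with its cyano group, and C5, with its chlorine, is bonded to C6. Every member pairs its atoms this way.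

What differs, then, is the atom that ties the group to C1. Oxygen does it in the methoxy and acetoxy members, chlorine in the chloro member, and carbon in the cyano member. Behind the oxygen there is a methyl carbon in the methoxy member and a carbonyl carbon in the acetoxy member. That gives three kinds of attachment at one reacting carbon, with the other end of the diene unchanged across the series.

What would one guess from the structures alone? The forecaster reasoned that the cyano group would leave the dienophile electron-poor. It reasoned that the barrier should come down as the diene becomes more electron-rich at its ends, and that C1 would count the most. The forecaster expected that the methoxy oxygen would feed its lone pair straight into the diene and give the lowest barrier. The forecaster judged that the acetoxy oxygen would donate less because its lone pair would be shared with the carbonyl, and that this member would come next. The forecaster thought that chlorine would donate only weakly and withdraw inductively, and that this would put the chloro member third. The forecaster expected that the cyano group would withdraw strongly and mismatch the diene with the dienophile, and that this member would have the highest barrier.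

Now to the calculation. Energies are given in electronic energy at ωB97M-V/def2-TZVP//B3LYP-D3(BJ)/def2-SVP in the gas phase, unless something else is named, and a barrier is counted from the separated molecules. Each member's transition state is the exo one; the endo paths are not compared here. The blind forecast that the barriers would rise in the order the methoxy member, the acetoxy member, the chloro member and the cyano member holds as far as the calculation tells them apart: in rising order of the barrier in electronic energy above the separated molecules at ωB97M-V/def2-TZVP//B3LYP-D3(BJ)/def2-SVP in the gas phase: the methoxy member, 21.4 kcal/mol, and the acetoxy member, 22.3 kcal/mol, about the same; the cyano member, 27.7 kcal/mol, and the chloro member, 28.5 kcal/mol, about the same. The whole series covers a range of 7.1 kcal/mol between the lowest and the highest value of the barrier in electronic energy above the separated molecules at ωB97M-V/def2-TZVP//B3LYP-D3(BJ)/def2-SVP in the gas phase in the series.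

What changes along with those barriers? One quantity at a time, beginning with the energy of the overall reaction. In rising order of the reaction energy in electronic energy between the separate, relaxed molecules of the two sides at ωB97M-V/def2-TZVP//B3LYP-D3(BJ)/def2-SVP in the gas phase: the acetoxy member, -48.4 kcal/mol; the chloro member, -46.5 kcal/mol; the methoxy member, -45.3 kcal/mol; the cyano member, -42.6 kcal/mol.

Does the reaction energy go with the barrier in these four?

Among the four members, in three of the four pairs that differ in both, the lower barrier in electronic energy above the separated molecules at ωB97M-V/def2-TZVP//B3LYP-D3(BJ)/def2-SVP in the gas phase goes with the lower reaction energy between the separate, relaxed molecules of the two sides, in the other one with the higher.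

Next, the geometry of the saddle point. Bond orders are Wiberg bond orders in the IAO basis and charges are IAO charges, at B3LYP-D3(BJ)/def2-SVP. The transition state is early in all four members. Take the new bond at the methylene end: in rising order of the length of C6-C5 at the transition state: the methoxy member, 1.92 Å; the acetoxy member, 1.97 Å; the cyano member, 2.06 Å, and the chloro member, 2.07 Å, about the same. For the two oxygen-linked groups, the optimised structures have C1-C9 at 2.82 Å at the transition state of the methoxy member and C1-C9 at 2.68 Å at the transition state of the acetoxy member. With chlorine and with the cyano carbon on the varied position, the structures have C1-C9 at 2.51 Å at the transition state of the chloro member and C1-C9 at 2.54 Å at the transition state of the cyano member. Reading the two new bonds against each other in the methoxy member, C6-C5 is further along than C1-C9 at the transition state of the methoxy member. At the transition state of the chloro member, C1-C9 is less advanced than C6-C5.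

Does the C1-C9 distance at the transition state go with the barrier?

Among the four members, in every pair that differs in both, the lower barrier in electronic energy above the separated molecules at ωB97M-V/def2-TZVP//B3LYP-D3(BJ)/def2-SVP in the gas phase goes with the longer C1-C9 distance at the transition state.

One quantity remains: the charge on C1, the atom that holds the varied group. With oxygen attached, the transition states carry a charge of 0.12 e on C1 at the transition state of the methoxy member and a charge of 0.10 e on C1 at the transition state of the acetoxy member. With chlorine and with the cyano carbon attached, they carry a charge of -0.13 e on C1 at the transition state of the chloro member and a charge of -0.17 e on C1 at the transition state of the cyano member.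

Does the charge on C1 go with the barrier?

Among the four members, in every pair that differs in both, the lower barrier in electronic energy above the separated molecules at ωB97M-V/def2-TZVP//B3LYP-D3(BJ)/def2-SVP in the gas phase goes with the more positive charge on C1 at the transition state.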